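The bonds to be made and broken in `O=[c:2]1[o:9][c:3](-c2ccc(-c3ccncc3)s2)[n:8][s:5]1>>O=[C:2]=[O:9].c1cc(-c2ccc([C:3]#[N+:8][S-:5])s2)ccn1` come to this: C3-O9 and S5-C2 break, and no pair of atoms unbonded on the left side becomes bonded on the right. As drawn, from left to right, this step is a loss of carbon dioxide from a 1,3,4-oxathiazol-2-one to a nitrile sulfide. The left side is one molecule, a five-membered ring built from one sulfur, one nitrogen, one oxygen and two carbons, with a further oxygen doubly bonded outside the ring to its carbonyl carbon. The ring carbon C3 carries a thiophene ring, joined through a carbon next to the thiophene sulfur. The other carbon next to that sulfur bears a pyridine ring, attached through the carbon opposite the pyridine nitrogen. The two breaking bonds lie on either side of the pair C2 and O9, and they divide the ring into two fragments. The right side is two molecules. One is carbon dioxide, made of C2, O9 and the carbonyl oxygen; C2-O9, a single bond in the ring, rises to a double bond here. The other is the nitrile sulfide, an open chain of C3, N8 and S5. C3-N8, a double bond in the ring as drawn, is a triple bond in this chain. N8 carries a formal positive charge and S5 a formal negative one, whereas the left side is drawn with no formal charges. S5, bonded to C2 on the left, is a terminal atom on the right. In this class one molecule becomes two; both reaction energies are taken between the separate, relaxed molecules of the two sides, the reactant side's energy being taken off the product side's; the level is B3LYP-D3(BJ)/def2-SVP in the gas phase, for geometries and harmonic frequencies too; 298.15 K, every species an ideal gas at 1 atm. This step's reaction energy: 13.3 kcal/mol in electronic energy, -0.8 kcal/mol in free energy; the correction is -14.1 kcal/mol. One molecule ends as two, so vibration has turned into free motion: the entropy term alone comes to -12.8 kcal/mol; the rest of the correction, -1.3 kcal/mol, is zero-point energy and thermal enthalpy. Taking every class together, over 8,144 computed steps in which one molecule becomes two, none larger than 24 non-hydrogen atoms, the middle one of the corrections is -15.1 kcal/mol; four in five stay between -17.1 kcal/mol and -13.3 kcal/mol; for a step whose class is not counted, that gives: electronic reaction energy less 15.1 kcal/mol, margin 2.0 kcal/mol. That margin comes from the steps counted, most of which lose a small molecule, and does not hold for every class: many steps that split a molecule take off about 18 kcal/mol. In this class by itself 261 steps are counted: a median correction of -14.0 kcal/mol, with four in five from -14.4 kcal/mol to -13.8 kcal/mol; the step told here stands inside that range. Knowing the class sharpens the estimate: take 14.0 kcal/mol off the electronic reaction energy of a further step to reach the one in free energy, margin 0.4 kcal/mol, that range's farthest reach from its median; such a margin covers the correction alone and says nothing of how accurate either reaction energy is. For this step the count of molecules alone leads to -1.8 kcal/mol, the calculation to -0.8 kcal/mol: a gap of 1.0 kcal/mol, inside the count's margin of 2.0 kcal/mol. The class's rule yields 13.3 kcal/mol less 14.0 kcal/mol, that is -0.7 kcal/mol, and leaves 0.1 kcal/mol to the computed -0.8 kcal/mol: inside the class's margin of 0.4 kcal/mol; the nearer estimate is the class's. This step's electronic reaction energy is better taken from ωB97M-V/def2-TZVP, which on the same geometries gives +22.4 kcal/mol. In free energy that makes +8.3 kcal/mol, which is uphill, not downhill.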